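`CC[C:5]#[N+:3][O-:4].COC[C:2]#[CH:1]`

An ethyl group sits on C5 of the nitrile oxide and a methoxymethyl group sits on C2 of the alkyne in `CC[C:5]#[N+:3][O-:4].COC[C:2]#[CH:1]>>CC[c:5]1[n:3][o:4][cH:1][c:2]1COC`. As drawn, from left to right, this step is a 1,3-dipolar cycloaddition of a nitrile oxide to an alkyne. The nitrile oxide is a chain of three atoms: C5 is joined to N3 by a triple bond, N3 carries the formal positive charge, and O4, at the other end, carries the formal negative charge. The alkyne is a terminal one: C1 carries a hydrogen beside its triple bond to C2, and the ether oxygen stands one methylene away from C2. Two bonds form: C5-C2 joins the ethyl-bearing carbon to the substituted alkyne carbon, and O4-C1 joins the oxygen end of the chain to the hydrogen-bearing carbon. The product is an isoxazole, a five-membered ring of C5, N3, O4, C1 and C2 with no formal charges, in which C5-N3 and C2-C1 are ring bonds in place of the two triple bonds. The ethyl and methoxymethyl groups stand on neighbouring ring carbons. Each barrier stands above the separated molecules; the level is B3LYP-D3(BJ)/def2-SVP throughout, and the kind of energy is electronic; nothing was optimised in a solvent model: the gas-phase geometries are kept, and the energy in such a model is computed on them as they are. In the gas phase this step's barrier is 8.4 kcal/mol; in a conductor-like polarizable continuum model of acetonitrile it is 11.8 kcal/mol: a change of +3.4 kcal/mol. Across the 285 steps counted in this class, the same change of medium shifts the barrier by +2.0 kcal/mol in the median, and by +1.1 kcal/mol to +2.9 kcal/mol in eight of ten; this step is one of the counted; it lies above that span. As for a further step of this class, the estimate of the barrier in the conductor-like model of acetonitrile is the value in the gas phase plus 2.0 kcal/mol, in most cases within 0.9 kcal/mol, the farthest that the span runs from its median; no error of a continuum model is in that margin, only the spread of the shift. Worked through for this step, 8.4 kcal/mol plus 2.0 kcal/mol equals 10.4 kcal/mol, beside 11.8 kcal/mol computed in the conductor-like model of acetonitrile, a distance of 1.4 kcal/mol, outside the margin; had nothing been added, 3.4 kcal/mol would lie between the two.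

How often such an estimate holds was counted on some computed cases of the class; for further cases it may hold less often.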